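`c1cncc([C@H:8]2[CH:6]=[CH:3][O:2]2)c1`

Look at the reaction in front of you and start with the groups: a pyridine ring sits on C8, and the ring oxygen O2 stands right beside that carbon: `c1cncc([C@H:8]2[CH:6]=[CH:3][O:2]2)c1>>c1cncc(/[CH:8]=[CH:6]\[CH:3]=[O:2])c1`. As drawn, from left to right, this step is a four-electron ring opening of a 2H-oxete.

What do you have on the left? A four-membered ring of O2, C3, C6 and C8, with the pyridine ring outside it. Go round that ring with me. O2 is an ether oxygen with two single bonds, one to C3 and one to C8. C3 bears a hydrogen and is joined by a double bond to C6, which bears a hydrogen as well. C8 is the one saturated carbon of the ring: it holds a hydrogen, the pyridine ring and O2, and it is drawn as a stereocentre with a defined configuration. And the pyridine ring itself? Its nitrogen stands meta to the carbon bound to C8, and none of its atoms carries a label.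

Which bonds change? O2-C8 breaks, and the ring opens there. O2-C3 rises to a double bond. C6-C8 rises to a double bond. C3-C6 drops to a single bond.

Where does that leave you on the right? With an open chain. C3 is now an aldehyde carbon, with O2 as its carbonyl oxygen. C8 bears the pyridine ring and a hydrogen, and the new double bond between C6 and C8 is drawn cis, with the pyridine ring and the aldehyde group on the same side. The stereocentre at C8 is gone.

Barriers from the reactant at its lowest located minimum, in electronic energy, in the gas phase, on geometries optimised at B3LYP-D3(BJ)/def2-SVP. Between B3LYP/def2-SVP and B3LYP-D3(BJ)/def2-SVP this step's barrier moves by -0.8 kcal/mol: from 25.1 kcal/mol to 24.3 kcal/mol. In its class, 206 steps computed alike, the same change comes to -0.5 kcal/mol in the median and to between -0.9 kcal/mol and 0.0 kcal/mol in eight of ten: this step lies inside that span. A small median move, -0.5 kcal/mol: on a next step of this class computed alike allow for 0.5 kcal/mol around the barrier at B3LYP/def2-SVP with the median added: so near the sum came to the barrier at B3LYP-D3(BJ)/def2-SVP in eight of ten or more of these steps. This step's own sum, 24.6 kcal/mol, misses its barrier at B3LYP-D3(BJ)/def2-SVP by 0.3 kcal/mol: within the allowance.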